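`C[Si](C)(C)O[C:1]1=[CH:5][CH2:4][S:9](=O)(=O)[CH2:8]1`

Two bonds have to break in this step, C4-S9 and C8-S9. Three carbon-carbon bonds change their order: C4-C5 rises to a double bond, C1-C8 rises to a double bond, and C5-C1 drops to a single bond. No pair of atoms that starts out unbonded gets a new bond here. Written out with labels, the reaction is `C[Si](C)(C)O[C:1]1=[CH:5][CH2:4][S:9](=O)(=O)[CH2:8]1>>C[Si](C)(C)O[C:1]([CH:5]=[CH2:4])=[CH2:8].O=[S:9]=O`, with one reactant and two products.

The reactant `C[Si](C)(C)O[C:1]1=[CH:5][CH2:4][S:9](=O)(=O)[CH2:8]1` is a five-membered ring holding one sulfur and four carbons. Going round it, the ring runs C1, C5, C4, S9, C8 and back to C1. C1 and C5 share the ring's double bond, and C4 and C8 are the two methylene carbons, each bonded to S9. The sulfur carries two oxygens, and these stay on it. C1 also carries the trimethylsilyloxy group, and the oxygen and silicon of that group appear nowhere among the bonds that change.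

Take S9 away with its two oxygens and what leaves is sulfur dioxide, `O=S=O`. The four carbons stay joined as a chain, C8, C1, C5, C4, with a double bond at each end of it: C8 to C1 and C5 to C4. That chain is the diene `[CH2:4]=[CH:5][C:1](=[CH2:8])O[Si](C)(C)C`, with the silyloxy group on C1.

That leaves questions for the calculation. Where along the path does the transition state lie? How high is it? Does the loss of sulfur dioxide run through one stage or several? And do C4-S9 and C8-S9 break together, or one after the other?

Now follow the sulfur along the path, watching its two carbon-sulfur bonds and the energy beside them. Energies are given in electronic energy at B3LYP-D3(BJ)/def2-SVP in the gas phase, unless something else is named, and a barrier is counted from the minimum at the reactant end of the path. Bond orders are Wiberg bond orders in the IAO basis and charges are IAO charges. Start at the reactant end of the stretch and look at S9 and its two carbon neighbours, C4 and C8. 3% into the stretch of the path in which the bonds change, the electronic energy at B3LYP-D3(BJ)/def2-SVP in the gas phase stands at 4.5 kcal/mol above the minimum at the reactant end of the path; C4-S9 is 1.93 Å long (bond order 0.68), C8-S9 is 1.86 Å long (0.72).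

From here the eye goes up to the crest. Where does the transition state lie? The transition state comes at 48% of the stretch of the path in which the bonds change. Judged by how far the bond changes have come, the transition state is central.

Just over that crest, S9 and its two neighbours are worth a second look. 50% into the stretch of the path in which the bonds change, the electronic energy at B3LYP-D3(BJ)/def2-SVP in the gas phase stands at 15.7 kcal/mol above the minimum at the reactant end of the path; C4-S9 is 2.45 Å long (bond order 0.28), C8-S9 is 2.10 Å long (0.49).

A synthetic chemist asks next how high that crest stands. The calculation finds a barrier in electronic energy above the minimum at the reactant end of the path at B3LYP-D3(BJ)/def2-SVP in the gas phase that comes to 15.8 kcal/mol. Right beside it stands a barrier in electronic energy above the minimum at the reactant end of the path at ωB97M-V/def2-TZVP//B3LYP-D3(BJ)/def2-SVP in the gas phase that comes to 31.2 kcal/mol.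

The last question concerns the two carbon-sulfur bonds. Do they go in separate stages, or in one passage? The path runs in one stage. Within that passage, each of the two bonds has its own mark on the stretch. C4-S9 reaches half of its change at 41% of the stretch of the path in which the bonds change, and C8-S9 reaches half of its change at 58% of that stretch. One last look goes back to the saddle point itself. At the transition state, C4-S9 is further along than C8-S9.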